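Question: how high is the barrier for the addition of `COC(=O)[C:3](C)=[N+:9]=[N-:5]` to `[CH:4]#[C:8]Br`, and what does that number depend on?

Read the structures as drawn. C3 of the diazo compound bears a methyl group and a methyl ester group and is joined through N9 to the terminal nitrogen N5. In the alkyne, C8 bears the bromine and C4 bears a hydrogen. The new bond C3-C4 forms and the new bond N5-C8 forms, so a ring closes, giving `COC(=O)[C@@]1(C)C=C(Br)N=N1`. At the transition state the reacting atoms form a ring of five atoms, with the ester carbonyl group s-trans to the reacting C3-N9 double bond.

The forecaster reasoned that the ester makes the dipole a middling partner, and it reasoned that the bromine offers the alkyne scant activation. It thought that neither partner complements the other, so the barrier should be that of an unactivated pair. The methyl group on the diazo carbon was expected to add some cost. For the reaction energy, the forecaster argued that pi bonds are traded for sigma bonds and that the alkyne is a high-energy partner, so a large release should result. The forecaster judged that a non-aromatic ring with a quaternary carbon would limit the gain.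

A convention comes before any energy: unless something else is named, an energy here is an electronic energy at ωB97M-V/def2-TZVP on geometries from B3LYP-D3(BJ)/def2-SVP in the gas phase, and a barrier is counted from the separated molecules. The saddle point then stands at a barrier of 16.5 kcal/mol in electronic energy above the separated molecules at ωB97M-V/def2-TZVP//B3LYP-D3(BJ)/def2-SVP in the gas phase. On this quantity, the blind forecast of 19.0 kcal/mol for the barrier in electronic energy above the separated molecules at ωB97M-V/def2-TZVP//B3LYP-D3(BJ)/def2-SVP in the gas phase lies 2.5 kcal/mol over the calculated value. The blind forecast of -45.0 kcal/mol for the reaction energy in electronic energy between the separate, relaxed molecules of the two sides at ωB97M-V/def2-TZVP//B3LYP-D3(BJ)/def2-SVP in the gas phase lies 8.2 kcal/mol over the calculated value.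

Now the kinds of energy, one after another. With vibrations included, going from electronic energy to electronic energy with zero-point energy at B3LYP-D3(BJ)/def2-SVP in the gas phase moves the barrier, counted from the separated molecules, by 0.7 kcal/mol, which counts as about the same. Next, going from electronic energy to enthalpy at B3LYP-D3(BJ)/def2-SVP in the gas phase moves the barrier, counted from the separated molecules, by 0.1 kcal/mol, which counts as about the same. For the free energy, going from electronic energy to free energy (harmonic, 1 atm) at B3LYP-D3(BJ)/def2-SVP in the gas phase raises the barrier, counted from the separated molecules, by 12.1 kcal/mol. The calculation yields a barrier of 28.5 kcal/mol in free energy (harmonic, 1 atm) above the separated molecules at ωB97M-V/def2-TZVP//B3LYP-D3(BJ)/def2-SVP in the gas phase. Treating the low modes differently leads to a barrier of 28.9 kcal/mol in free energy (low modes after Grimme, 1 atm) above the separated molecules at ωB97M-V/def2-TZVP//B3LYP-D3(BJ)/def2-SVP in the gas phase. The standard state of a free energy for dissolved species is a fixed concentration of one mole per litre for every species, in place of a fixed gas pressure. In that standard state the same saddle point has a barrier of 27.0 kcal/mol in free energy (low modes after Grimme, 1 M) above the separated molecules at ωB97M-V/def2-TZVP//B3LYP-D3(BJ)/def2-SVP in the gas phase.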